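I start with the drawing, `O=[C:1]=[CH:2]Cl.FC(F)C[CH:5]=[O:8]>>O=[C:1]1[C@@H:2](Cl)[C@H:5](CC(F)F)[O:8]1`, and with what sits on and next to the reacting atoms. On the left stands the ketene `O=[C:1]=[CH:2]Cl`. Its central carbon, C1, carries an unlabelled oxygen and a double bond to C2, and nothing else is attached to it. C2 is the other ketene carbon: it bears one chlorine and one hydrogen, so a halogen stands directly on a reacting atom. Beside it stands the aldehyde `[O:8]=[CH:5]CC(F)F`. Its carbonyl carbon, C5, carries one hydrogen and a two-carbon side chain, and its carbonyl oxygen, O8, carries nothing further. That chain starts with a methylene group on C5 and ends in a carbon with two fluorines and one hydrogen. So the fluorines sit at the end of the chain, and no halogen stands on C5 itself.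

The step drawn here, read from left to right, is a [2+2] cycloaddition of a ketene with a carbonyl compound to a beta-lactone.

Now the bonds. Two new bonds are needed, and each joins one molecule to the other. C2-C5 forms between the chlorine-bearing ketene carbon and the aldehyde carbon, a new carbon-carbon link. C1-O8 forms between the central ketene carbon and the aldehyde oxygen, a new carbon-oxygen link. Nothing is broken outright in the drawing. What gives way is a pair of double bonds: C2-C1 drops to a single bond, and C5-O8 drops to a single bond. The other ketene double bond, from C1 to its unlabelled oxygen, stays on as the carbonyl group of the product.

The product `O=[C:1]1[O:8][C@@H:5](CC(F)F)[C@@H:2]1Cl` carries a four-membered ring of C1, C2, C5 and O8, linked in that order round the ring and closed by O8 back to C1. The ring is a cyclic ester: O8 stands between C5 and the carbonyl carbon C1. C2 keeps its chlorine and its hydrogen, and C5 keeps its hydrogen and the fluorinated side chain, so the two groups that came in on separate molecules end up on neighbouring ring carbons. Both C2 and C5 are drawn as stereocentres with a defined configuration.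

At B3LYP-D3(BJ)/def2-SVP in the gas phase: electronic energies, counted from the complex of the two partners; a bond's progress is the share made of its change in Wiberg bond order between the path's two ends. This step's barrier is 18.6 kcal/mol and its reaction energy -31.5 kcal/mol. At the saddle point C2-C5 measures 2.34 Å (bond order 0.28) and C1-O8 measures 1.78 Å (bond order 0.43). There the two forming bonds have come 35% of their way on the mean; in its class, 342 steps computed alike, the median is 34% and eight of ten lie between 29% and 41%: this step lies inside that span. These steps split at their median reaction energy, -30.7 kcal/mol: the more downhill half has its saddle points at a median of 32%, the other half at 36%: 4 points apart, the more downhill half the less far along, but step by step the tie is weak (a correlation of +0.33 between reaction energy and progress; under +0.50): in this class the two halves do not part clearly; this step is of the more downhill half. Its class beside two others computed alike, in the order of their median reaction energies; each gives that median and the median of how far the bonds have come at the saddle points: 145 steps of the kind a 1,3-dipolar cycloaddition of an azide to an alkyne: -66.6 kcal/mol, 22%; this step's own class, 342 steps: -30.7 kcal/mol, 34%; 71 steps of the kind a 1,3-dipolar cycloaddition of nitrous oxide to an alkene: +0.9 kcal/mol, 42%. In this step's class the bonds have come within 7 points of the class's median in eight of ten or more of the steps: so much to allow for on a next step of the class. At the more reliable ωB97M-V/def2-TZVP the median reaction energy for the 1,3-dipolar cycloaddition of nitrous oxide to an alkene would be about -5 kcal/mol in place of +0.9 kcal/mol, so over half of the steps counted for it are downhill, not uphill.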